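How high is the barrier when the two linked rings of each of these molecules turn past one another? The answer begins with the drawings: `O=C(O)C(F)(F)[C@@H]([OH:4])[c:8]1cn(-c2ccccc2)[n:2][c:6]1-[c:1]1[cH:5]cc(Cl)c[c:7]1Cl`, compound P, and `COCc1c(C(=O)NC2CCCCC2)[n:15][n:16](-[c:17]2[cH:9]cc(Cl)c[c:11]2[Cl:10])[c:14]1[C@@H:12]1C(C)(C)[C@H]2CC[C@]1(C)C2`, compound Q. The neural network potential OrbMol v2 supplied the energies and structures. Each drawing holds a pyrazole ring bonded to a phenyl ring that carries chlorine, and the bond between those rings is the moving part. In each the step is a turn about the bond linking two aromatic rings, by way of the flat form. At the axis itself the drawings part company: in compound P it joins carbon C6 to carbon C1, while in compound Q it joins ring nitrogen N16 to carbon C17. Away from the axis, compound P has a phenyl group on its other ring nitrogen and a difluorinated acid chain on the carbon attached to C8, while compound Q has a methoxymethyl group and a cyclohexyl amide on its remaining ring carbons. The molecules differ in more than the groups beside the axis.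

Read compound P outward from the axis: C6 sits between N2 and C8 in the pyrazole, and C1 sits between C5 and C7 in the phenyl ring. Next to the axis of compound P, C7 bears a chlorine, C5 bears a hydrogen, C8 bears a branched alkyl carbon and N2 is bare. At the top of the barrier C8 of compound P faces C5 and N2 faces C7. The angle between the two ring planes of compound P is about 60° in the starting form, 7° at the top of the barrier and about 80° in the final form. The label O4 marks the hydroxyl oxygen on the carbon attached to C8, and H5 marks the ring hydrogen. Where C8 of compound P passes C5, O4···H5 closes to 2.09 Å at the top of the barrier.

Compound Q reads the same way: N16 sits between N15 and C14, and C17 sits between C9 and C11. Next to the axis of compound Q, N15 is bare, C14 bears a branched alkyl carbon, C9 bears a hydrogen and C11 bears a chlorine. C12 belongs to a bridged ring system carrying methyl groups, and H9 and Cl10 mark the atoms on the phenyl ring. In the flat form of compound Q C14 lines up with C9, and N15 with C11. The twist about N16-C17 of compound Q reads 5° at the top of the barrier, against about 75° in the starting form and about 80° in the final form. At the top of the barrier the dihedral angle C14-N16-C17-C11 of compound Q comes to 173°. At the top of the barrier, where C14 of compound Q meets C9, C12···H9 is down to 2.40 Å. On the edge where N15 of compound Q faces C11, the closest contact at the top of the barrier is N15···Cl10 at 2.83 Å. The angle and the bond at the axis complete the geometry. In the starting form the angle N16-C17-C11 of compound Q is 120°, at the top of the barrier 126°, in the final form 119°. At the top of the barrier N16-C17 of compound Q comes to 1.42 Å; it is 1.42 Å in the starting form and 1.43 Å in the final form. The potential was built to copy ωB97M-V with def2-TZVPD.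

The energies now follow from those geometries. The measure is gas-phase electronic energy, from the first minimum. The calculation shows a climb of 7.5 kcal/mol to the saddle point for compound P, and it gives a climb of 15.7 kcal/mol to the saddle point for compound Q. A single starting conformer stands behind each barrier. Counted from the start, the final form of compound P is 1.9 kcal/mol higher, and the end of compound Q lies 2.1 kcal/mol above the start. Each molecule has one located saddle point here, and more may exist. A return barrier of compound Q of 13.6 kcal/mol completes the energy account of the second drawing. Compound Q has the higher barrier, 8.2 kcal/mol above that of compound P.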